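How does the nitro group of this compound add across the double bond of the ester, and how high is the barrier for that step?

Start with the ring in which the bonds change, and take it from the reaction as drawn: `FC(F)(F)[N+:8](=[O:2])[O-:5].COC(=O)[CH:1]=[CH2:9]>>COC(=O)[C@@H:1]1[O:5][N:8](C(F)(F)F)[O:2][CH2:9]1`. At the transition state the reacting atoms form a ring of five: C1, C9, O2, N8 and O5. Three of those atoms come from one partner, `[O:2]=[N+:8]([O-:5])C(F)(F)F`, where N8 carries the trifluoromethyl group and both oxygens. As drawn, O2 is doubly bonded to N8 and O5 is singly bonded to it, with a formal plus charge on N8 and a formal minus charge on O5. The other two atoms come from `[CH2:9]=[CH:1]C(=O)OC`, where C1 and C9 share the double bond. C1 is the carbon that carries the ester group and one hydrogen, and C9 is the methylene end.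

Now go on to the product, `COC(=O)[C@H:1]1[CH2:9][O:2][N:8](C(F)(F)F)[O:5]1`. O2 ends up on C9 and O5 ends up on C1, so each end of the oxygen-nitrogen-oxygen unit takes one carbon. O2-C9 forms and O5-C1 forms, two new bonds in the same step. C9-C1 drops to a single bond, and O2-N8 drops to a single bond. N8 then has three single bonds, to O2, to O5 and to the carbon of the trifluoromethyl group, and the product as drawn has no formal charges. Read round the product's ring and you meet C1, O5, N8, O2 and C9, a ring of five atoms. The ester group stays on C1, which is now a stereocentre. The optimised transition state is exo, with the ester's carbonyl group s-cis to the reacting double bond.

Energies are electronic, at B3LYP-D3(BJ)/def2-SVP; the barrier is counted from the complex of the two partners; each number in a solvent rests on single points at the gas-phase geometries and is set against the gas phase; 0.5 kcal/mol or less counts as about the same. This step has a barrier of 21.3 kcal/mol in the gas phase in the calculation. In acetonitrile the conductor-like model raises the barrier by 0.3 kcal/mol and SMD lowers it by 0.2 kcal/mol: both count as about the same as in the gas phase. In toluene the conductor-like model raises the barrier by 0.2 kcal/mol and SMD raises it by 0.2 kcal/mol: both count as about the same as in the gas phase. Acetonitrile and toluene leave the barrier about where the other does, 0.1 kcal/mol apart, both in the conductor-like model. By charge is meant the IAO charge. The labelled atoms are the carbons C1 and C9, the nitrogen N8 and the oxygens O2 and O5; at them O2-C9 and O5-C1 form, while O2-N8 drops to a single bond and C9-C1 drops to a single bond. At the transition state the labelled atoms bear 0.37 e less charge, signs aside, than at the reactant end of the path. Of every 100 steps computed alike whose labelled atoms bear over 0.10 e less charge, signs aside, at the transition state, acetonitrile in the conductor-like model lowers the barrier in 31, leaves it about the same in 36 and raises it in 33: this step is one of the 36 with about the same barrier; in SMD acetonitrile leaves this step's barrier about the same.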